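The bonds come before any number, and the reaction as drawn is `[CH:4]#[N+:9][S-:8].CO/[CH:1]=[CH:2]/C=O>>CO[C@H:1]1[S:8][N:9]=[CH:4][C@@H:2]1C=O`. Two new bonds have to be made, C4-C2 and S8-C1. Nothing on the drawing breaks outright, yet two multiple bonds have to give way. C4-N9 is drawn triple on the left and double on the right, and C2-C1 drops to a single bond. Read along the product, C1 is joined to S8, S8 to N9, N9 to C4, C4 to C2 and C2 back to C1, so a five-membered ring closes. N9 and S8 carry formal charges on the left and none on the right. C1 keeps its methoxy group, and C2 keeps its carbonyl group.

As drawn, from left to right, this step is a 1,3-dipolar cycloaddition of a nitrile sulfide to an alkene.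

What has to be known before an energy can be trusted as a statement about this step? The structures come first, and with them the level that produced them. The saddle point and the minima on both sides were optimised at B3LYP-D3(BJ)/def2-SVP, in the gas phase, and every other level here is a single point on those geometries. The saddle point has the s-cis shape: the oxygen of the carbonyl group on C2 stands on the same side of its bond to C2 as the double bond C2-C1.

Two questions stay open. How high is this saddle point? And how far does the answer depend on the level that is asked?

Unless something else is named, an energy here is an electronic energy at B3LYP-D3(BJ)/def2-SVP in the gas phase, and a barrier is counted from the separated molecules. The geometry's own level gives a 4.4 kcal/mol barrier in electronic energy above the separated molecules at B3LYP-D3(BJ)/def2-SVP in the gas phase. For the whole step it gives a reaction energy in electronic energy between the separate, relaxed molecules of the two sides at B3LYP-D3(BJ)/def2-SVP in the gas phase that comes to -35.4 kcal/mol.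

A sceptic next asks what happens to these two numbers when the basis set is changed and the structures stay as they are. The single points at B3LYP-D3(BJ)/def2-TZVP bring a 7.4 kcal/mol barrier in electronic energy above the separated molecules at B3LYP-D3(BJ)/def2-TZVP//B3LYP-D3(BJ)/def2-SVP in the gas phase. Beside that barrier stands a reaction energy in electronic energy between the separate, relaxed molecules of the two sides at B3LYP-D3(BJ)/def2-TZVP//B3LYP-D3(BJ)/def2-SVP in the gas phase that comes to -32.9 kcal/mol. How large is the shift? In electronic energy in the gas phase, the change from B3LYP-D3(BJ)/def2-SVP to B3LYP-D3(BJ)/def2-TZVP//B3LYP-D3(BJ)/def2-SVP raises the barrier, counted from the separated molecules, by 3.0 kcal/mol.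

One more level remains, again on the same structures. Its single points bring a 9.9 kcal/mol barrier in electronic energy above the separated molecules at ωB97M-V/def2-TZVP//B3LYP-D3(BJ)/def2-SVP in the gas phase. For the step as a whole they bring a reaction energy in electronic energy between the separate, relaxed molecules of the two sides at ωB97M-V/def2-TZVP//B3LYP-D3(BJ)/def2-SVP in the gas phase that comes to -43.6 kcal/mol. What is the shift this time, against the level that supplied the geometries? In electronic energy in the gas phase, the change from B3LYP-D3(BJ)/def2-SVP to ωB97M-V/def2-TZVP//B3LYP-D3(BJ)/def2-SVP raises the barrier, counted from the separated molecules, by 5.5 kcal/mol.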